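Problem: for the step `C[CH2:3][CH:4](C)[CH:7](O)[O:9]N>>C[CH2:3][CH:7](O)[CH:4](C)[O:9]N`, how high is the barrier, and where on the path does the transition state lie? The convention for the answer is this: barriers are counted from the minimum at the reactant end of the path; unless something else is named they are given in electronic energy, in the gas phase, at B3LYP-D3(BJ)/def2-SVP.

Solution. Read the drawn structures. C4 and C7 are neighbours and stay bonded. The ethyl carbon C3 sits on C4 in the reactant and on C7 in the product. The aminooxy oxygen O9 sits on C7 in the reactant and on C4 in the product. C4-C3 breaks and C7-O9 breaks, while C7-C3 forms and C4-O9 forms. The reacting atoms form a ring of four atoms at the transition state.

The forecaster reasoned that both breaking bonds are ordinary sigma bonds with no group placed to bridge comfortably. It reasoned that an alkyl carbon should be a poor bridging group, since it would have to span two centres with a single orbital. The oxygen was expected to bridge more readily through its lone pairs, and the hydroxyl group on C7 was expected to give only slight help. From this the forecaster expected a very high barrier. It thought that C4-C3 would be stretched yet still partly bonded at the saddle point, and that C7-O9 would be stretched less.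

How high is the climb? The optimised path has a 97.0 kcal/mol barrier in electronic energy above the minimum at the reactant end of the path at B3LYP-D3(BJ)/def2-SVP in the gas phase. The blind forecast of 55.0 kcal/mol for the barrier in electronic energy above the minimum at the reactant end of the path at B3LYP-D3(BJ)/def2-SVP in the gas phase lies 42.0 kcal/mol under the calculated value.

Next come the distances in the four-atom ring, where the saddle point shows lengths of 2.23 Å for C7-C3 and 2.10 Å for C4-O9 and 2.14 Å for C4-C3 and 2.27 Å for C7-O9 at the transition state. For the carbon-carbon bond that breaks, the forecast of 2.10 Å for C4-C3 is 0.04 Å shorter than the calculated value and counts as a hit. The forecast of 1.95 Å for C7-O9 is 0.32 Å shorter than the calculated value.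

How far have the bonds changed? A definition is needed here: by bond order is meant the Wiberg bond order in the IAO basis, by charge the IAO charge. At the carbon that receives the ethyl group, at the transition state, C7-O9 is further along than C7-C3. Across all of them, the four forming and breaking bonds have made 51% of their change in bond order on average at the transition state. As for the position, the saddle point is central.

The answer: a barrier of 97.0 kcal/mol in electronic energy above the minimum at the reactant end of the path at B3LYP-D3(BJ)/def2-SVP in the gas phase; a central transition state.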